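All right, let us take this slowly at the board. We begin with what is drawn: `CCOC(=O)[C:4](=[CH2:9])[CH2:7][S:8][C:6]#[N:1]>>CCOC(=O)[C:4]([CH2:9][N:1]=[C:6]=[S:8])=[CH2:7]`. C4 carries the ethyl ester group and stands next to both methylene carbons, C7 and C9. On the left, C9 is the terminal carbon of the double bond to C4, and C7 holds the sulfur S8, which in turn holds the cyano group, with C6 triple-bonded to N1. On the right, N1 is bonded to C9, C6 stands between N1 and S8, and C7 is now the terminal methylene on C4.

Reading across the arrow, N1-C9 forms and S8-C7 breaks. In the same step C4-C9 drops to a single bond, C7-C4 rises to a double bond, and C6-S8 rises to a double bond. N1-C6 is drawn triple on the left and double on the right.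

The step drawn here, read from left to right, is a [3,3]-sigmatropic rearrangement of an allylic cyanate or thiocyanate to an isocyanate or isothiocyanate.

The calculation has a saddle point for this step, and there the reacting atoms N1, C6, S8, C7, C4 and C9 form a ring of six atoms. That saddle point and the minima on both sides are optimised at B3LYP-D3(BJ)/def2-SVP in the gas phase, and every other level here is a single point on those geometries. What do we want to ask of them? How high is the barrier at each level? Where does the reaction energy lie at each? How far does each barrier stand from the one at the geometry's own level?

One convention before we write any number: unless something else is named, an energy here is an electronic energy at B3LYP-D3(BJ)/def2-SVP in the gas phase and a barrier is counted from the reactant at its lowest located minimum.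

Crossing the saddle point costs an 18.6 kcal/mol barrier at B3LYP-D3(BJ)/def2-SVP in the gas phase, in electronic energy, above the reactant at its lowest located minimum. Next to that entry we write a 20.0 kcal/mol barrier at B3LYP/def2-SVP//B3LYP-D3(BJ)/def2-SVP in the gas phase, in electronic energy, above the reactant at its lowest located minimum. For the passage from reactant to product, the calculation then gives a 26.3 kcal/mol barrier at ωB97M-V/def2-TZVP//B3LYP-D3(BJ)/def2-SVP in the gas phase, in electronic energy, above the reactant at its lowest located minimum. The fourth entry on the board is a 25.5 kcal/mol barrier at ωB97X-D/6-311+G(d,p)//B3LYP-D3(BJ)/def2-SVP in the gas phase, in electronic energy, above the reactant at its lowest located minimum.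

Now the other end of the path, the product `C=C(CN=C=S)C(=O)OCC` set against the reactant `C=C(CSC#N)C(=O)OCC`. This pair carries a -12.4 kcal/mol reaction energy at B3LYP-D3(BJ)/def2-SVP in the gas phase, in electronic energy, between the reactant and the product, each at its lowest located minimum. Beside it stands a -13.2 kcal/mol reaction energy at B3LYP/def2-SVP//B3LYP-D3(BJ)/def2-SVP in the gas phase, in electronic energy, between the reactant and the product, each at its lowest located minimum. The third entry for the pair is a -3.8 kcal/mol reaction energy at ωB97M-V/def2-TZVP//B3LYP-D3(BJ)/def2-SVP in the gas phase, in electronic energy, between the reactant and the product, each at its lowest located minimum. The row closes with a -7.5 kcal/mol reaction energy at ωB97X-D/6-311+G(d,p)//B3LYP-D3(BJ)/def2-SVP in the gas phase, in electronic energy, between the reactant and the product, each at its lowest located minimum.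

Let us now set each barrier against the one at the geometry's own level, in the order of the board. We begin at the top of the column: from B3LYP-D3(BJ)/def2-SVP to B3LYP/def2-SVP//B3LYP-D3(BJ)/def2-SVP the barrier, counted from the reactant at its lowest located minimum, rises by 1.4 kcal/mol; both barriers are in electronic energy in the gas phase. Second on the board, from B3LYP-D3(BJ)/def2-SVP to ωB97M-V/def2-TZVP//B3LYP-D3(BJ)/def2-SVP the barrier, counted from the reactant at its lowest located minimum, rises by 7.7 kcal/mol; both barriers are in electronic energy in the gas phase. And for the remaining entry, from B3LYP-D3(BJ)/def2-SVP to ωB97X-D/6-311+G(d,p)//B3LYP-D3(BJ)/def2-SVP the barrier, counted from the reactant at its lowest located minimum, rises by 6.9 kcal/mol; both barriers are in electronic energy in the gas phase.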